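Look at the bonds in `CCCc1cc[n:4][c:9]([N:7]=[N+:6]=[N-:5])c1>>CCCc1cc[n:4]2[c:9](c1)[n:7][n:6][n:5]2`: N4-N5 has to be made, and nothing has to be broken outright. C9-N7, a single bond in the azide as drawn, gains double-bond character, and N7-N6 and N6-N5, double bonds in the azide as drawn, give up double-bond character. Start from the left-hand structure, `CCCc1cc[n:4][c:9]([N:7]=[N+:6]=[N-:5])c1`. It is a pyridine ring with two groups on it. The azide hangs from C9, the ring carbon next to the ring nitrogen N4, and the propyl chain stands on the ring carbon opposite N4. The azide runs N7, N6, N5: N7 is bonded to C9, N6 carries a formal plus charge, and N5, the free end, carries a formal minus charge.

Now count the atoms along the path from the free end back into the ring: N5, N6, N7, C9, N4. That makes five atoms, and N4 and C9 are already bonded to each other, so one new link between N5 and N4 closes a five-membered ring. Nothing leaves. All three azide nitrogens stay in the product, `CCCc1cc[n:4]2[n:5][n:6][n:7][c:9]2c1`, which holds the same atoms as the reactant, now arranged as a tetrazole ring fused to the six-membered pyridine ring, the two rings sharing N4 and C9. The product as drawn carries no formal charges. The propyl chain is a bystander: it stays on the same ring carbon on both sides of the arrow, and none of the changing bonds touches it.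

What a synthetic chemist wants to know about this ring closure is how high the pass is between the open azide and the closed ring.

No structure was relaxed in a solvent: each number there rests on single points at the gas-phase geometries and is set against the gas phase; energies are electronic, at B3LYP-D3(BJ)/def2-SVP, the barrier counted from the minimum at the reactant end of the path; 0.5 kcal/mol or less counts as about the same.

The pass between the open azide and the closed ring comes out as a barrier of 20.3 kcal/mol in the gas phase.

For acetonitrile, the conductor-like model lowers the barrier by 1.5 kcal/mol; SMD lowers it by 2.3 kcal/mol.

For toluene, the conductor-like model lowers the barrier by 0.8 kcal/mol; SMD lowers it by 1.4 kcal/mol.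

In the conductor-like model the barrier comes out 0.7 kcal/mol lower in acetonitrile than in toluene.

The charges are IAO charges.

The labelled atoms are, as drawn, the ring nitrogen N4, the ring carbon C9 and the three azide nitrogens N7, N6 and N5; at them N4-N5 forms, C9-N7 gains double-bond character, and N7-N6 and N6-N5 give up double-bond character.

Signs aside, the labelled atoms bear 0.36 e less charge at the transition state than at the reactant end of the path.

In every 100 steps computed alike whose labelled atoms bear over 0.10 e less charge, signs aside, at the transition state, acetonitrile in the conductor-like model lowers the barrier in 31, raises it in 34 and leaves it about the same in 35: this step belongs to the 31 with the lower barrier; in SMD acetonitrile lowers this step's barrier.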